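`c1(NC(=O)c2ccc3c(c2)CCC(O3)(C)C)c(=O)oc2c(C)[c:5]([O-:3])c(cc2c1OS(=O)(c1ccc(cc1)C)=O)Br.[Br:9][CH2:8]C=C`

What does it cost to put one new bond on this oxygen, and what do the bonds around C8 look like at the transition state?

The step as drawn: `c1(NC(=O)c2ccc3c(c2)CCC(O3)(C)C)c(=O)oc2c(C)[c:5]([O-:3])c(cc2c1OS(=O)(c1ccc(cc1)C)=O)Br.[Br:9][CH2:8]C=C>>C=C[CH2:8][O:3][c:5]1c(c2c(c(OS(=O)(c3ccc(cc3)C)=O)c(c(o2)=O)NC(c2cc3c(OC(C)(CC3)C)cc2)=O)cc1Br)C.[Br-:9]`

The drawing shows a displacement of halide from an alkyl halide by an aryloxide.

Read the left side carefully. The substrate is the anion: O3 carries the formal negative charge and sits on ring carbon C5. The two ring carbons next to C5 bear a methyl group and a ring bromine, and that bromine is a different atom from Br9. The sulfonate ester and the amide are drawn unchanged on both sides. In the allyl bromide, C8 is the methylene carbon, holding two hydrogens, a vinyl group and Br9.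

Now the right side. O3-C8 forms and C8-Br9 breaks, leaving an ether on the ring and a bromide ion. That gives me one bond forming and one breaking, both at C8.

Open questions for the transition state: how long are these two bonds there, how close to a straight line do O3, C8 and Br9 stand, and which partner gives up electrons?

Lengths come next. The allyl bromide has C8-Br9 of length 1.97 Å at the path's start. The saddle point shows an O3-C8 distance of 1.96 Å and C8-Br9 at 2.61 Å at the saddle. Its geometry has an angle O3-C8-Br9 of 166° in the transition structure. The product has O3-C8 at 1.46 Å at the product end.

How much bonding do those two distances carry? For these numbers, GFN2-xTB supplied the Wiberg bond orders and the charges. The saddle point has a bond order of 0.36 for O3-C8 at the transition state and a bond order of 0.38 for C8-Br9.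

C5-O3 is drawn single on both sides, so what does the calculation make of it? The saddle point has a bond order of 1.32 for C5-O3.

And the electrons? Here the substrate has given up charge at the transition state, and the allyl bromide has taken up charge at the transition state.

That leaves the cost, and I need the conventions written down for it.

The neural network potential OrbMol v2 provided both geometries and energies.

The scale is gas-phase free energy (Grimme's treatment of low modes, 298 K, 1 atm), from the partners' complex, except where stated.

How high is it, then? The calculation gives this step an 18.4 kcal/mol barrier. The barrier belongs to a single starting conformer. The potential approximates ωB97M-V in def2-TZVPD.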